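Two neutral molecules meet here: `CCOc1cccc[n:9]1`, a six-membered ring whose nitrogen N9 has an ethoxy group on the neighbouring ring carbon, and `C[CH2:3][Br:7]`, whose methylene carbon C3 bears the bromine Br7 and a methyl group. N9 itself carries no substituent on the left side. The reaction as drawn is `CCOc1cccc[n:9]1.C[CH2:3][Br:7]>>CCOc1cccc[n+:9]1[CH2:3]C.[Br-:7]`. The N9-C3 bond forms and the C3-Br7 bond breaks in the same step. On the right, N9 bears a formal positive charge and bromide stands alone with a formal negative one. As drawn, from left to right, this step is a Menshutkin-type alkylation of an azine at nitrogen by an alkyl halide.

From these structures the forecaster reasoned that the methyl group beside C3 would make the backside approach somewhat harder. It reasoned that the ethoxy group next to N9 would lower the nucleophilicity of the nitrogen. The forecaster mistakenly thought that the nitrogen lone pair would prefer to stay delocalized in an amidine-like arrangement; in fact that lone pair lies in the ring plane, outside the π system, and the arrangement is imidate-like. The forecaster argued that an ethoxy group flanking N9 would raise the barrier further in the tight transition state. The forecaster expected a barrier clearly above that of a plain pyridine alkylation. For the other end of the step, the forecaster reasoned that the surrounding medium and donation from the ethoxy group would stabilize the pyridinium product. It judged that the loss of the lone-pair conjugation it had wrongly assumed for N9, and the ethoxy group beside the quaternized nitrogen, would reduce the energy released. It concluded that the step should still end below the separated reactants.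

The next question is how high the saddle point stands, and one saddle point can be quoted with several correct heights. What follows is electronic energy at ωB97M-V/def2-TZVP on geometries from B3LYP-D3(BJ)/ma-def2-SVP (with p functions on hydrogen) in a conductor-like polarizable continuum model of acetonitrile wherever nothing else is named, with each barrier counted from the separated molecules; the geometries were optimised in that medium too. The calculation gives an 18.1 kcal/mol barrier in electronic energy above the separated molecules at ωB97M-V/def2-TZVP//B3LYP-D3(BJ)/ma-def2-SVP (with p functions on hydrogen) in a conductor-like polarizable continuum model of acetonitrile. The blind forecast of 27.0 kcal/mol for the barrier in electronic energy above the separated molecules at ωB97M-V/def2-TZVP//B3LYP-D3(BJ)/ma-def2-SVP (with p functions on hydrogen) in a conductor-like polarizable continuum model of acetonitrile was 8.9 kcal/mol too high.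

Now the kind of energy can be varied, step by step. With zero-point energy included, the saddle point has an 18.4 kcal/mol barrier in electronic energy with zero-point energy above the separated molecules at ωB97M-V/def2-TZVP//B3LYP-D3(BJ)/ma-def2-SVP (with p functions on hydrogen) in a conductor-like polarizable continuum model of acetonitrile. Enthalpy yields an 18.8 kcal/mol barrier in enthalpy above the separated molecules at ωB97M-V/def2-TZVP//B3LYP-D3(BJ)/ma-def2-SVP (with p functions on hydrogen) in a conductor-like polarizable continuum model of acetonitrile. For free energy the climb comes out as a 29.0 kcal/mol barrier in free energy (harmonic, 1 atm) above the separated molecules at ωB97M-V/def2-TZVP//B3LYP-D3(BJ)/ma-def2-SVP (with p functions on hydrogen) in a conductor-like polarizable continuum model of acetonitrile. The treatment of low modes after Grimme gives each vibration an entropy between that of a harmonic oscillator and that of a free rotor, the softer the vibration the closer to the rotor, while zero-point energy and enthalpy stay harmonic. That treatment leads to a 30.4 kcal/mol barrier in free energy (low modes after Grimme, 1 atm) above the separated molecules at ωB97M-V/def2-TZVP//B3LYP-D3(BJ)/ma-def2-SVP (with p functions on hydrogen) in a conductor-like polarizable continuum model of acetonitrile. The change of standard state gives a 27.1 kcal/mol barrier in free energy (harmonic, 1 M) above the separated molecules at ωB97M-V/def2-TZVP//B3LYP-D3(BJ)/ma-def2-SVP (with p functions on hydrogen) in a conductor-like polarizable continuum model of acetonitrile. Combined with the Grimme treatment, it gives a 28.5 kcal/mol barrier in free energy (low modes after Grimme, 1 M) above the separated molecules at ωB97M-V/def2-TZVP//B3LYP-D3(BJ)/ma-def2-SVP (with p functions on hydrogen) in a conductor-like polarizable continuum model of acetonitrile.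

Turning to the level of theory, with the saddle point and the minima on both sides kept as optimised at B3LYP-D3(BJ)/ma-def2-SVP (with p functions on hydrogen), the barrier in electronic energy above the separated molecules in a conductor-like polarizable continuum model of acetonitrile comes to 12.6 kcal/mol at B3LYP-D3(BJ)/ma-def2-SVP (with p functions on hydrogen), 13.6 kcal/mol at B3LYP-D3(BJ)/def2-TZVP, 16.8 kcal/mol at PBE0-D3(BJ)/def2-TZVP, 18.5 kcal/mol at ωB97X-D/def2-TZVP and 18.1 kcal/mol at ωB97M-V/def2-TZVP. Last comes the medium, where going from the gas phase to a conductor-like polarizable continuum model of dichloromethane at B3LYP-D3(BJ)/ma-def2-SVP (with p functions on hydrogen), both on the geometries optimised in a conductor-like polarizable continuum model of acetonitrile, in electronic energy, lowers the barrier, counted from the separated molecules, by 8.0 kcal/mol. Going from the gas phase to a conductor-like polarizable continuum model of acetonitrile at B3LYP-D3(BJ)/ma-def2-SVP (with p functions on hydrogen), both on the geometries optimised in a conductor-like polarizable continuum model of acetonitrile, in electronic energy, lowers the barrier, counted from the separated molecules, by 9.1 kcal/mol. Going from the gas phase to a conductor-like polarizable continuum model of water at B3LYP-D3(BJ)/ma-def2-SVP (with p functions on hydrogen), both on the geometries optimised in a conductor-like polarizable continuum model of acetonitrile, in electronic energy, lowers the barrier, counted from the separated molecules, by 9.3 kcal/mol.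

The path closes with a reaction energy of -22.2 kcal/mol in electronic energy between the minima at the two ends of the path at B3LYP-D3(BJ)/ma-def2-SVP (with p functions on hydrogen) in a conductor-like polarizable continuum model of acetonitrile. The same path has a reaction energy of -19.1 kcal/mol in electronic energy between the minima at the two ends of the path at ωB97M-V/def2-TZVP//B3LYP-D3(BJ)/ma-def2-SVP (with p functions on hydrogen) in a conductor-like polarizable continuum model of acetonitrile. The separated species give a reaction energy of -16.0 kcal/mol in electronic energy between the separate, relaxed molecules of the two sides at ωB97M-V/def2-TZVP//B3LYP-D3(BJ)/ma-def2-SVP (with p functions on hydrogen) in a conductor-like polarizable continuum model of acetonitrile. The blind forecast of -4.0 kcal/mol for the reaction energy in electronic energy between the separate, relaxed molecules of the two sides at ωB97M-V/def2-TZVP//B3LYP-D3(BJ)/ma-def2-SVP (with p functions on hydrogen) in a conductor-like polarizable continuum model of acetonitrile was 12.0 kcal/mol too high.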